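`CC(=O)[N-:3]/[N+:2](C)=[N:6]/C.CS[C:4]#[C:1]C>>CS[C:4]1=[C:1](C)[N:6](C)[N:2](C)[N:3]1C(C)=O`

`COC(=O)[N-:3]/[N+:2](C)=[N:6]/C.CS[C:4]#[C:1]C>>COC(=O)[N:3]1[N:2](C)[N:6](C)[C:1](C)=[C:4]1SC`

The pair shown is made of two reactions of a single class: from left to right as drawn, a 1,3-dipolar cycloaddition of an azimine to an alkyne each time.

Same in both: the alkyne, with a methylsulfanyl group on C4 and a methyl group on C1, and the azimine chain of N3, N2 and N6, with one methyl group on N2 and one on N6. The left-hand side of the acetyl member and of the methoxycarbonyl member is two separate molecules, the azimine drawn with a positive N2, a negative N3 and a double bond between N2 and N6. The right-hand side of each is one neutral molecule, a five-membered ring running N3, N2, N6, C1, C4 and back to N3. Two bonds are new there: N6-C1 and N3-C4. No bond is gone as drawn, but N6-N2 drops to a single bond, and C1-C4, a triple bond on the left, is a double bond on the right. The one group that changes from member to member is the one on N3: acetyl in the acetyl member, methoxycarbonyl in the methoxycarbonyl member. Its carbonyl carbon is bonded directly to N3 on both sides, so the group sits on an atom that takes a new bond. That carbon carries a methyl group in the acetyl member and a methoxy group in the methoxycarbonyl member, so the atoms that differ start two bonds from N3.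

A reaction energy is, for both members, the difference between the separate, relaxed molecules of the two sides, left-hand side subtracted from right-hand side; only the level changes; the reaction energies stay electronic and in the gas phase; structures are not part of the comparison: reactants and products are those optimised at B3LYP-D3(BJ)/def2-SVP for both levels; lower means more negative or less positive, and a lower member is named only where the two differ by more than 1.0 kcal/mol.

Taken at B3LYP/def2-SVP, the reaction energy is -54.5 kcal/mol in the acetyl member's case and -53.0 kcal/mol in the methoxycarbonyl member's; the two differ by 1.5 kcal/mol, with the acetyl member the lower.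

The acetyl member's reaction energy at B3LYP-D3(BJ)/def2-SVP amounts to -65.8 kcal/mol, the methoxycarbonyl member's to -63.7 kcal/mol: a difference of 2.1 kcal/mol, and the acetyl member lies lower.

Subtracting the acetyl member's reaction energy from the methoxycarbonyl member's gives the energy of a formal exchange: the methoxycarbonyl member's reaction forwards, the acetyl member's backwards.

On going from B3LYP/def2-SVP to B3LYP-D3(BJ)/def2-SVP the reaction energy of the acetyl member shifts by -11.3 kcal/mol, the one of the methoxycarbonyl member by -10.7 kcal/mol: the difference goes from +1.5 kcal/mol to +2.1 kcal/mol, a change of 0.6 kcal/mol.

From 377 reactions of this class 570 pairs were formed and counted: this change of level shifts a reaction energy by 8.0 kcal/mol and the difference within a pair by 0.4 kcal/mol, median sizes; in eight pairs out of ten the difference changes by at most 0.9 kcal/mol; a lower member is named at B3LYP/def2-SVP in 460 pairs; at B3LYP-D3(BJ)/def2-SVP that member stays lower in 424, gives way in none, and the call is too close in 36; that count includes this pair.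

In the case of one more pair from this class, take the difference at B3LYP-D3(BJ)/def2-SVP to be its value at B3LYP/def2-SVP: within 0.9 kcal/mol of that value eight times out of ten; the ranking is kept in 424 of 460 ranked pairs; one reaction energy alone shifts by 8.0 kcal/mol in the median, at least double the 0.4 kcal/mol of a difference; the 0.9 kcal/mol reflects how the differences scatter, not how accurate either level is.

This pair's own difference changes by 0.6 kcal/mol between the two settings, within the rule's 0.9 kcal/mol; the acetyl member stays the lower member, at B3LYP/def2-SVP and at B3LYP-D3(BJ)/def2-SVP.

How often such an estimate holds was counted on some computed cases of the class; for further cases it may hold less often.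

On the same geometries the more reliable ωB97M-V/def2-TZVP gives reaction energies of -63.7 kcal/mol for the acetyl member and -61.8 kcal/mol for the methoxycarbonyl member.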